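Here is today's step: `[H]/N=[CH:4]\[CH:6]=O.[H]/N=[CH:7]\[NH2:5]>>[H]/N=[CH:4]\[CH:7]=N/[H].O=[CH:6][NH2:5]`. Which bonds have to be made and which have to be broken? C7-C4 forms and N5-C6 forms, while C6-C4 breaks and N5-C7 breaks. A class means here the same pattern of bonds that form, break or change their order, between the same elements; its members are steps of two public data sets, computed anew.

What are you looking at on the left? `[H]/N=[CH:4]\[CH:6]=O` is a chain of two carbons, C4 and C6, joined by a single bond. C4 carries one hydrogen and a double bond to an imine nitrogen, and that nitrogen carries a hydrogen of its own. C6 carries one hydrogen and a double bond to oxygen, so C6 is an aldehyde carbon. The other molecule, `[H]/N=[CH:7]\[NH2:5]`, is formamidine. Its carbon, C7, carries one hydrogen, a double bond to an imine nitrogen with its own hydrogen, and a single bond to N5. N5 is an amino nitrogen with two hydrogens. All of these species are drawn neutral.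

Which atoms react, then? You need four of them: C4, C6, N5 and C7. At the saddle point these reacting atoms form a ring of four atoms, running C4, C6, N5, C7. Does any hydrogen change its atom? None does, and the two imine units and the carbonyl group stand on both sides of the arrow as drawn.

What is new on the right? C4 now bears C7 in place of C6, which gives `[H]/N=[CH:4]\[CH:7]=N/[H]`, a two-carbon chain with an imine at each end. C6 now bears N5 in place of C4, which gives formamide, `NC=O`.

On geometries from B3LYP-D3(BJ)/def2-SVP throughout: electronic energies in the gas phase, with barriers from the separated molecules. At B3LYP/def2-SVP this step's barrier is 73.6 kcal/mol, at B3LYP-D3(BJ)/def2-SVP 67.4 kcal/mol: a move by -6.2 kcal/mol. Over 34 steps of the class, computed alike, that change has a median of -8.1 kcal/mol; its middle eight tenths run from -9.6 kcal/mol to -6.8 kcal/mol: this step lies over the upper end of that span. For a next step of this class computed alike: add the class's median to the barrier at B3LYP/def2-SVP and allow for 1.5 kcal/mol: in eight of ten or more of these steps the sum lay that near the barrier at B3LYP-D3(BJ)/def2-SVP. This step's own sum, 65.5 kcal/mol, misses its barrier at B3LYP-D3(BJ)/def2-SVP by 1.9 kcal/mol: more than the allowance; without the median added the miss is 6.2 kcal/mol; this step is itself among the 34 steps counted.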